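A: Here is the step: `CC(C)C[C:3](C1CC1)=[O+:9][BH3-:4]>>CC(C)C[C@@H:3](C1CC1)[O:9][BH2:4]`. H4-C3 has to form and B4-H4 has to break.

B: What class of step does that make it?

A: As drawn, from left to right, this step is a hydride shift from boron to carbon in the Lewis adduct of a borane and a carbonyl compound.

B: And what else can we read off the drawing around C3?

A: C3 carries a three-membered ring and a branched chain of four carbons. C3-O9 drops to a single bond. O9 carries a positive formal charge and B4 a negative one on the left, and both atoms are neutral on the right.

B: Where do the structures for the energies come from?

A: The saddle point and the minima on both sides were optimised at B3LYP-D3(BJ)/def2-SVP. Every other level here is a single point on those structures.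

B: Then three questions are open. How high is the barrier to carrying H4 over to C3, how much energy does the step release, and how far do those numbers differ from level to level?

A: Begin with the level of the optimisation. Unless the sentence names something else, read every energy as electronic energy at B3LYP-D3(BJ)/def2-SVP in the gas phase and every barrier as measured from the reactant at its lowest located minimum. For the saddle point, the calculation gives a barrier that comes to 15.2 kcal/mol in electronic energy above the reactant at its lowest located minimum at B3LYP-D3(BJ)/def2-SVP in the gas phase.

B: And the step as a whole?

A: It comes with a reaction energy that comes to -29.1 kcal/mol in electronic energy between the reactant and the product, each at its lowest located minimum at B3LYP-D3(BJ)/def2-SVP in the gas phase.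

B: Now take the dispersion term away. What stands at B3LYP/def2-SVP?

A: The computed saddle point now carries a barrier that comes to 15.8 kcal/mol in electronic energy above the reactant at its lowest located minimum at B3LYP/def2-SVP//B3LYP-D3(BJ)/def2-SVP in the gas phase. For the whole step there is a reaction energy that comes to -29.5 kcal/mol in electronic energy between the reactant and the product, each at its lowest located minimum at B3LYP/def2-SVP//B3LYP-D3(BJ)/def2-SVP in the gas phase. At B3LYP-D3(BJ)/def2-SVP, in electronic energy, the D3(BJ) dispersion term moves the barrier, counted from the reactant at its lowest located minimum, by 0.6 kcal/mol: the two values count as about the same.

B: Next, what does M06-2X/6-31G(d) give as a single point?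

A: The saddle point here comes out with a barrier that comes to 13.4 kcal/mol in electronic energy above the reactant at its lowest located minimum at M06-2X/6-31G(d)//B3LYP-D3(BJ)/def2-SVP in the gas phase. The whole step carries a reaction energy that comes to -31.2 kcal/mol in electronic energy between the reactant and the product, each at its lowest located minimum at M06-2X/6-31G(d)//B3LYP-D3(BJ)/def2-SVP in the gas phase. In electronic energy in the gas phase, the change from B3LYP-D3(BJ)/def2-SVP to M06-2X/6-31G(d)//B3LYP-D3(BJ)/def2-SVP lowers the barrier, counted from the reactant at its lowest located minimum, by 1.8 kcal/mol.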